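`C1CC1[N+:2](=[CH2:5])[O-:1].CC[C:3](C(F)(F)F)=[O:4]`

A: How high is the barrier for this step, and how much does that number depend on the level of theory?

B: Let us start with the ring in which the bonds change. At the saddle point it has five atoms, O1, N2, C5, O4 and C3, and they come from this reaction: `C1CC1[N+:2](=[CH2:5])[O-:1].CC[C:3](C(F)(F)F)=[O:4]>>CC[C@:3]1(C(F)(F)F)[O:1][N:2](C2CC2)[CH2:5][O:4]1`.

As drawn, from left to right, this step is a 1,3-dipolar cycloaddition of a nitrone to a carbonyl group.

Look at the two partners. In `[CH2:5]=[N+:2]([O-:1])C1CC1`, N2 carries the cyclopropyl group and a positive formal charge; it is double-bonded to C5 and single-bonded to O1, which carries the negative charge. In `CC[C:3](=[O:4])C(F)(F)F`, C3 carries an ethyl group and a trifluoromethyl group and is double-bonded to O4. Two bonds must form, C5-O4 and O1-C3. C5-N2 drops to a single bond, and O4-C3 drops to a single bond, which gives `CC[C@@]1(C(F)(F)F)OCN(C2CC2)O1`. The transition state is exo.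

The saddle point and the minima on both sides were optimised at B3LYP-D3(BJ)/def2-SVP, and each other level here is a single point on those geometries. Unless something else is named, an energy here is an electronic energy at B3LYP-D3(BJ)/def2-SVP in the gas phase, and a barrier is counted from the separated molecules. What does a change of level do to the barrier, and how high is the barrier at each level?

Take B3LYP/6-31G(d) as the first case: it has another basis set and leaves out the dispersion term. In the calculation, set against B3LYP-D3(BJ)/def2-SVP, B3LYP/6-31G(d)//B3LYP-D3(BJ)/def2-SVP raises the barrier, counted from the separated molecules, by 6.6 kcal/mol, both in electronic energy in the gas phase.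

The second case keeps the basis set of the geometry's level and leaves out the dispersion term. For this pair of levels, at B3LYP-D3(BJ)/def2-SVP, in electronic energy, the D3(BJ) dispersion term lowers the barrier, counted from the separated molecules, by 7.5 kcal/mol.

Now the barriers themselves. As computed, the barrier in electronic energy above the separated molecules in the gas phase, always with the saddle point and the minima on both sides as optimised at B3LYP-D3(BJ)/def2-SVP, comes to 2.6 kcal/mol at B3LYP-D3(BJ)/def2-SVP, 9.2 kcal/mol at B3LYP/6-31G(d) and 10.1 kcal/mol at B3LYP/def2-SVP.

What about the energy of the whole step, from the two separated partners to the product? The calculation gives a reaction energy of -21.6 kcal/mol in electronic energy between the separate, relaxed molecules of the two sides at B3LYP-D3(BJ)/def2-SVP in the gas phase. Next in the same order of levels comes a reaction energy of -16.8 kcal/mol in electronic energy between the separate, relaxed molecules of the two sides at B3LYP/6-31G(d)//B3LYP-D3(BJ)/def2-SVP in the gas phase. The third entry is a reaction energy of -15.0 kcal/mol in electronic energy between the separate, relaxed molecules of the two sides at B3LYP/def2-SVP//B3LYP-D3(BJ)/def2-SVP in the gas phase.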